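`N#CC[N:9]=[N+:1]=[N-:7].CS(=O)(=O)[C:4](C)=[CH2:5]`

A cyanomethyl group sits on N9, one end of the three-nitrogen chain N9, N1, N7, and a methylsulfonyl group and a methyl group share C4, one end of a carbon-carbon double bond whose other end, C5, is a methylene carbon: `N#CC[N:9]=[N+:1]=[N-:7].CS(=O)(=O)[C:4](C)=[CH2:5]>>CS(=O)(=O)[C@:4]1(C)[N:7]=[N:1][N:9](CC#N)[CH2:5]1`. The step drawn here, read from left to right, is a 1,3-dipolar cycloaddition of an azide to an alkene. On the left stand two neutral molecules. The azide carries a formal positive charge on N1 and a formal negative charge on N7, with N1 double-bonded to both of its neighbours. The alkene is a sulfone, its sulfur bearing two oxygens, a methyl group and C4. On the right stands one molecule, a five-membered ring of three nitrogens and two carbons, with no formal charges. Two new bonds join the partners: N9-C5 forms at one end and N7-C4 forms at the other. N9-N1 drops to a single bond, and C5-C4 drops to a single bond. In the ring, N1 has a double bond to N7 and a single bond to N9. N9 has three single bonds, to N1, to C5 and to the cyanomethyl carbon. C4 bears four different groups and is drawn with one configuration. Both levels are run on one set of geometries, from B3LYP-D3(BJ)/def2-SVP; the comparison is of electronic energies in the gas phase; reaction energies are differences between the separate, relaxed molecules of the two sides. This step's reaction energy is -30.2 kcal/mol at M06-2X/def2-TZVP and -33.5 kcal/mol at ωB97M-V/def2-TZVP: a shift of -3.3 kcal/mol. Among the 636 steps counted for this class, the median shift is -3.4 kcal/mol and eight of ten fall between -4.0 kcal/mol and -2.8 kcal/mol; this step, one of those counted, lies inside that span. Given a further step of the class, the class's rule gives that step's reaction energy at ωB97M-V/def2-TZVP as the one at M06-2X/def2-TZVP less 3.4 kcal/mol, allowing 0.6 kcal/mol, as far as that span reaches from the median; the margin tells how well the one level can stand in for the other in this class, not how accurate either is. On this step: -30.2 kcal/mol less 3.4 kcal/mol gives -33.6 kcal/mol, against -33.5 kcal/mol at ωB97M-V/def2-TZVP, a gap of 0.1 kcal/mol, inside the margin.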